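In `O=[C:2](O)[N+:8]([C:6](=[CH2:9])[CH2-:7])=[CH2:3]>>O=[C:2](O)[CH2:7][C:6](=[CH2:9])[N:8]=[CH2:3]`, a carboxyl group, with its carbon C2, stands on the positively charged nitrogen N8, and the negatively charged methylene carbon C7 stands on C6, the neighbour of N8. The steps of one class all share one pattern of changing bonds between the same elements; in this step a carbon-carbon bond forms and a carbon-nitrogen bond breaks; the members are steps that start from one molecule, taken from a public data set and computed anew. For the class it counts which bonds change and which of them share an atom, nothing else in the molecule; no member has more than 10 non-hydrogen atoms. The reactant is one molecule that carries both formal charges: N8 bears the plus charge, C7 the minus charge, and the molecule as a whole is neutral. N8 has three neighbours, C2, C6 and C3, with C3 a terminal methylene joined to N8 by a double bond. C6 also has three neighbours, N8, C7 and C9, with C9 a terminal methylene joined to C6 by a double bond. C2 carries a carbonyl oxygen and a hydroxyl group beside its bond to N8. The atoms C2, N8, C6 and C7 form an open chain whose two ends are C2 and C7. In the step the carboxyl group changes its point of attachment from nitrogen to carbon: the C2-N8 bond breaks and the C7-C2 bond forms. In the product the new bond makes C7 a methylene between the carboxyl group and C6, and N8, now with two neighbours, is neutral, as is C7. Both barriers are electronic energies in the gas phase, counted from the minimum at the reactant end of the path, on geometries from B3LYP-D3(BJ)/def2-SVP. 8.8 kcal/mol at M06-2X/def2-TZVP, 6.8 kcal/mol at ωB97M-V/def2-TZVP: this step's barrier moves by -2.0 kcal/mol between the two. Eight of ten of the 155 steps of its class computed alike show a move between -1.3 kcal/mol and +1.2 kcal/mol, with a median of -0.4 kcal/mol: this step lies under the lower end of that span. The class's median move is small, -0.4 kcal/mol, so it is the allowance that counts; take the barrier at M06-2X/def2-TZVP of a next step computed alike and add the median of its class; the barrier at ωB97M-V/def2-TZVP should lie within 1.6 kcal/mol of that: eight of ten or more of the counted steps lay inside. Left as it stands, this step's 8.8 kcal/mol at M06-2X/def2-TZVP lies 2.0 kcal/mol from its barrier at ωB97M-V/def2-TZVP; the sum with the median, 8.4 kcal/mol, is 1.6 kcal/mol off, within the allowance; the allowance is the longer of the span's two sides from the median, so a step beyond the end nearer the median can still lie within the allowance. This step is itself among the 155 steps counted.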